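In `CC[N+:3](N)([O-:9])[CH3:6]>>CC[N:3](N)[O:9][CH3:6]`, the bond to make is C6-O9 and the bond to break is C6-N3. A carbon-oxygen bond forms and a carbon-nitrogen bond breaks: this step and the other members of its class, steps that start from one molecule, taken from a public data set and computed anew, share this pattern of bonds. For the class it counts which bonds change and which of them share an atom, nothing else in the molecule; no member has more than 10 non-hydrogen atoms.

What does the reactant hold at its reacting atoms? It is one molecule, neutral overall, built around N3, which carries four groups as drawn: an ethyl group, an amino group, the methyl carbon C6 and the oxygen O9. N3 bears a formal positive charge. O9 is bonded to N3 alone and bears a formal negative charge.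

Which atom do the two changing bonds share? They share C6, a carbon with three hydrogens whose fourth bond runs to N3 in the reactant. N3 and O9, the far ends of these two bonds, are bonded to each other in the reactant.

What is new in the product? The new bond C6-O9 makes a methoxy group on N3. O9 bears two bonds, one to N3 and one to C6, and no formal charge. N3 bears three groups and no formal charge.

One level throughout, B3LYP-D3(BJ)/def2-SVP, gas phase, geometries and harmonic frequencies included; in this class one molecule passes through the saddle point; each barrier is taken from the minimum at the reactant end of the path. A barrier with zero-point energy is the electronic barrier plus the change in the energy that vibrations retain at absolute zero. This step's barrier: 61.4 kcal/mol in electronic energy, 59.1 kcal/mol with zero-point energy; the correction is -2.3 kcal/mol. Over 137 counted steps of the class: a median correction of -2.1 kcal/mol, -2.7 kcal/mol to -0.9 kcal/mol for four in five; this step's correction lies inside that range. Taking 2.1 kcal/mol off the electronic barrier of each of these steps gave the one with zero-point energy to within 1.2 kcal/mol in at least four cases in five: the margin to keep. 61.4 kcal/mol less 2.1 kcal/mol leaves 59.3 kcal/mol; computed: 59.1 kcal/mol; the gap, 0.2 kcal/mol, lies inside the margin.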